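`[CH2:1]=[N+:8]=[N-:5].CCN=[C:4]=[S:6]`

Notes on this step, for later use. The ring to keep in view has five atoms: C1, N8, N5, C4 and S6, linked C1 to N8 to N5 to C4 to S6 and round to C1. Every bond worth tracking here runs around it.

The reaction as drawn: `[CH2:1]=[N+:8]=[N-:5].CCN=[C:4]=[S:6]>>CC/N=[C:4]1/[N:5]=[N:8][CH2:1][S:6]1`.

As drawn, from left to right, this step is a 1,3-dipolar cycloaddition of a diazo compound to an isothiocyanate. This way round at the carbon-sulfur double bond is computed here as a rival to the others; whether partners of these two kinds take it in an experiment is not said here.

Now the partners, atom by atom. In `[CH2:1]=[N+:8]=[N-:5]` the chain runs C1, N8, N5. C1 is a methylene carbon with two hydrogens, N8 in the middle carries the formal positive charge, and N5 at the outer end carries the formal negative charge. In `CCN=[C:4]=[S:6]` C4 stands between S6 and the nitrogen that bears the ethyl group, with a double bond to each. S6 is bonded to C4 alone.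

In `CC/N=[C:4]1/[N:5]=[N:8][CH2:1][S:6]1` C4 is bonded to N5 and S6 inside the ring and keeps its double bond to the ethyl-bearing nitrogen outside it. N5 and N8 are joined by a double bond, and C1 stands between N8 and S6.

Reading across the arrow, two bonds form: C1-S6 and N5-C4. No bond breaks as drawn. C1-N8 drops to a single bond, and S6-C4 drops to a single bond. Both new bonds run from the two ends of the chain C1, N8, N5 to the pair S6 and C4.

Conventions for everything below: barriers are counted from the complex of the two partners; unless something else is named they are given in electronic energy, in the gas phase, at B3LYP-D3(BJ)/def2-SVP. Also, the charges are IAO charges and the bond orders are of Wiberg's kind, in the IAO basis. Open for these notes are the place of the transition state, its height, and the progress of the two forming bonds there. The path runs in one stage.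

Watch C1-S6 and N5-C4 here, lengths and bond orders both. 4% into the stretch of the path in which the bonds change, the electronic energy at B3LYP-D3(BJ)/def2-SVP in the gas phase stands at 19.1 kcal/mol above the complex of the two partners; C1-S6 is 2.85 Å long (bond order 0.05), N5-C4 is 2.54 Å long (0.07).

Where does the transition state lie? The transition state lies at 46% of the stretch of the path in which the bonds change.

How high does it stand? The calculation gives a barrier of 30.4 kcal/mol in electronic energy above the complex of the two partners at B3LYP-D3(BJ)/def2-SVP in the gas phase. Beside it stands a barrier of 30.4 kcal/mol in electronic energy above the complex of the two partners at ωB97M-V/def2-TZVP//B3LYP-D3(BJ)/def2-SVP in the gas phase.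

How far have the two forming bonds come at the transition state? The two forming bonds have made 37% of their change in bond order at the transition state, on average: by that measure (under 40% early, over 60% late) it is early; where it lies on the way, in per cent of the stretch, is another measure.

Back to C1-S6 and N5-C4 for their lengths and bond orders. 50% into the stretch of the path in which the bonds change, the electronic energy at B3LYP-D3(BJ)/def2-SVP in the gas phase stands at 30.2 kcal/mol above the complex of the two partners; C1-S6 is 2.43 Å long (bond order 0.42), N5-C4 is 2.03 Å long (0.42).

The point at 50% of that stretch is not the path's end: its energy stands 34.1 kcal/mol above the minimum at the product end of the path. For the step as drawn, the calculation has a reaction energy in electronic energy between the minima at the two ends of the path at B3LYP-D3(BJ)/def2-SVP in the gas phase that comes to -3.9 kcal/mol. B3LYP-D3(BJ)/def2-SVP puts this step's reaction energy too high: on the same geometries ωB97M-V/def2-TZVP gives -11.8 kcal/mol.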